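`CC[C:1](=[CH2:8])[CH2:6][O:4][C:3](C)=[S:7]`

An ethyl group sits on C1 and a methyl group on C3 in the step `CC[C:1](=[CH2:8])[CH2:6][O:4][C:3](C)=[S:7]>>CC[C:1]([CH2:8][S:7][C:3](C)=[O:4])=[CH2:6]`. As drawn, from left to right, this step is a [3,3] rearrangement of an O-allylic thiono compound to the S-allylic thiolo compound, drawn as one step. In the reactant, C3 carries a double bond to S7 and a single bond to O4, and O4 is bonded to the methylene carbon C6. C6 is bonded to C1, which bears no hydrogen and carries a double bond to the terminal methylene carbon C8. On the product side, S7-C8 is a new bond and O4-C6 is gone, leaving S7 between C3 and C8. C3-O4 rises to a double bond and S7-C3 drops to a single bond, giving an acetyl group on sulfur. C6-C1 rises to a double bond and C1-C8 drops to a single bond, and C6 becomes the terminal methylene carbon. One set of geometries, optimised at B3LYP-D3(BJ)/def2-SVP, serves both levels; by reaction energy is meant the difference between the reactant and the product, each at its lowest located minimum; the energies are electronic, in the gas phase. From B3LYP-D3(BJ)/def2-SVP to ωB97M-V/def2-TZVP this step's reaction energy goes from -12.7 kcal/mol to -12.8 kcal/mol, a shift of -0.1 kcal/mol. Over 344 counted steps of this class, the median shift is -1.3 kcal/mol and eight of ten fall between -1.9 kcal/mol and -0.8 kcal/mol; this step is among those counted and lies over that span. For a further step of this class, take 1.3 kcal/mol off the value at B3LYP-D3(BJ)/def2-SVP, and the result estimates that step's reaction energy at ωB97M-V/def2-TZVP, with a margin of 0.6 kcal/mol, as far as that span reaches from the median; what the margin covers is the shift's spread among the counted steps, not the error of either level. Applied to this step, the rule turns -12.7 kcal/mol into -14.0 kcal/mol (less 1.3 kcal/mol); the value computed at ωB97M-V/def2-TZVP is -12.8 kcal/mol; the two values lie 1.2 kcal/mol apart, outside the margin.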